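In `C[C:9](C)=[CH:4]N.[H]/N=[CH:1]/[NH2:5]>>[H]/N=[CH:1]/[C:9](C)(C)[CH:4](N)[NH2:5]`, what is the ring of atoms in which the bonds change?

A carbon-carbon bond forms, a carbon-nitrogen bond forms, a carbon-nitrogen bond breaks and a carbon-carbon double bond becomes a single bond: this pattern the step shares with the other members of its class, steps that start from two molecules, all from a public data set, all recomputed at one level. Of a structure only the changing bonds, and which of them have an atom in common, decide on membership; 10 non-hydrogen atoms is the largest member's size.

The ring is the one the reacting atoms form at the saddle point, and it has four members: C9, C1, N5 and C4. Two molecules bring these atoms. One is an alkene. Its C9 carries two methyl groups and the double bond to C4, and C4 carries one hydrogen and an amino group. The partner molecule has one carbon, C1, which carries one hydrogen, a double bond to an imine nitrogen with its own hydrogen, and N5, an amino nitrogen. Between these two molecules C9-C1 forms, joining the partner's carbon to the carbon with the methyl groups. C4-N5 forms, joining the amino nitrogen to the carbon that already has an amino group. N5-C1 breaks, parting that nitrogen from its old carbon. C9-C4 drops to a single bond. The product is an open chain: C9 now bears two methyl groups, C1 and C4, and C4 bears one hydrogen and two amino groups, N5 among them, while C1 bears C9 where it bore N5.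

B3LYP-D3(BJ)/def2-SVP, gas phase, for energies, geometries and harmonic frequencies alike; in this class two molecules meet at the saddle point, and both barriers count from the separated molecules. At absolute zero the vibrations still hold energy, the zero-point energy; its change up to the saddle point corrects the electronic barrier. This step's barrier is 49.3 kcal/mol in electronic energy and 50.6 kcal/mol with zero-point energy: a correction of +1.3 kcal/mol. 210 steps of the class are counted: their median correction is +1.1 kcal/mol, and four of five run from +0.3 kcal/mol to +1.9 kcal/mol; this step's correction lies inside that range. An estimate for a further step of the class: its electronic barrier and 1.1 kcal/mol on top, give or take 0.8 kcal/mol; at least four counted steps in five bear that out. Tried on this step: 49.3 kcal/mol and 1.1 kcal/mol add up to 50.4 kcal/mol; the calculation gives 50.6 kcal/mol: 0.2 kcal/mol off, inside the margin.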